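`FC(F)(F)[C:9]([CH:6]=[CH2:2])=[CH2:4].C/[CH:5]=[CH:7]/C=O`

Notes to self on one swap at C9. The reaction as drawn, trifluoromethyl member: `FC(F)(F)[C:9]([CH:6]=[CH2:2])=[CH2:4].C/[CH:5]=[CH:7]/C=O>>C[C@@H:5]1[CH2:4][C:9](C(F)(F)F)=[CH:6][CH2:2][C@H:7]1C=O`. The diene there is `[CH2:2]=[CH:6][C:9](=[CH2:4])C(F)(F)F`, the methoxy member has `[CH2:2]=[CH:6][C:9](=[CH2:4])OC` in its place, and the aldehyde partner in both is `C/[CH:5]=[CH:7]/C=O`. C2 and C4 are the two methylene ends of the diene and carry no group. C5 carries a methyl group and C7 a formyl group. C2-C7 and C4-C5 form, so a six-membered ring closes. C2-C6 and C9-C4 each drop to a single bond, C6-C9 rises to a double bond, and C7-C5 drops to a single bond. The varied group sits on C9, which gains neither new bond but stands right next to C4, an atom that does.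

The forecaster reasoned that the oxygen lone pair of the methoxy group would push density into the diene. It expected this to bring the diene's filled orbital closer to the empty orbital of the aldehyde partner. It reasoned that the trifluoromethyl group would pull density out of the diene and widen that gap. The forecaster concluded that the methoxy member would have the lower barrier, and that a clear gap would separate the two members.

Here the level is ωB97M-V/def2-TZVP//B3LYP-D3(BJ)/def2-SVP in the gas phase, energies are told in electronic energy and a barrier is measured from the separated molecules, save where something else is named. The members are compared by their exo transition states, and the endo ones are left out. The blind forecast that the methoxy member would have the lower barrier does not hold: the barrier in electronic energy above the separated molecules at ωB97M-V/def2-TZVP//B3LYP-D3(BJ)/def2-SVP in the gas phase for the methoxy member, 19.4 kcal/mol, is higher than that for the trifluoromethyl member, 17.5 kcal/mol. As for the size of the gap, the blind forecast of 4.0 kcal/mol for the gap by which the methoxy member would lie below the other, both barriers taken in electronic energy above the separated molecules at ωB97M-V/def2-TZVP//B3LYP-D3(BJ)/def2-SVP in the gas phase, came out 5.9 kcal/mol too large. From one member to the other, the calculation has it this way: the barrier in electronic energy above the separated molecules at ωB97M-V/def2-TZVP//B3LYP-D3(BJ)/def2-SVP in the gas phase of the trifluoromethyl member lies 1.9 kcal/mol below that of the methoxy member. Alongside that, the barrier in electronic energy above the separated molecules at B3LYP-D3(BJ)/def2-SVP in the gas phase for the trifluoromethyl member, 10.0 kcal/mol, is lower than that for the methoxy member, 11.7 kcal/mol.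

Now the two transition states, bond by bond. By bond order is meant the Wiberg bond order in the IAO basis, by charge the IAO charge, at B3LYP-D3(BJ)/def2-SVP. The group stands on C9, next to C4. The bond to ask about next is C4-C5. In the optimised structures, C4-C5 at the transition state of the trifluoromethyl member, 2.07 Å, is longer than that bond at the transition state of the methoxy member, 1.99 Å. The other bond forming is C2-C7. C2-C7 at the transition state of the methoxy member, 2.64 Å, is longer than that bond at the transition state of the trifluoromethyl member, 2.47 Å.

Which bond is further along in each member? At the transition state of the methoxy member, C2-C7 is less advanced than C4-C5. At the transition state of the trifluoromethyl member, C4-C5 is further along than C2-C7. As for the place on the path, the transition state is early in both members.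

Where the step ends is the next thing to look at. The reaction energy in electronic energy between the separate, relaxed molecules of the two sides at ωB97M-V/def2-TZVP//B3LYP-D3(BJ)/def2-SVP in the gas phase for the trifluoromethyl member, -45.3 kcal/mol, is lower than that for the methoxy member, -41.9 kcal/mol.

Now the reacting carbons, charge by charge. C2 and C5 can go in one line. The two members are about the same in the charge on C2 and the charge on C5, all at the transition state. C7 is the carbon with the formyl group. The charge on C7 at the transition state of the methoxy member, -0.24 e, is more negative than that at the transition state of the trifluoromethyl member, -0.19 e. C4 is the carbon beside the varied group. The charge on C4 at the transition state of the methoxy member, -0.31 e, is more negative than that at the transition state of the trifluoromethyl member, -0.24 e.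

Does the charge on C4 go along with the barrier here?

In this pair the lower barrier in electronic energy above the separated molecules at ωB97M-V/def2-TZVP//B3LYP-D3(BJ)/def2-SVP in the gas phase goes with the less negative charge on C4 at the transition state.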